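`C=[CH:7]/[N:1]=[C:8](/N)[OH:6]`

I begin with the bonds. C7-H7 breaks. O6-H6 breaks. H6-H7 forms, and the two hydrogens leave as a molecule of their own. I write the whole step down to keep the labels straight: `C=[CH:7]/[N:1]=[C:8](/N)[OH:6]>>C=[C:7]=[N:1][C:8](N)=[O:6].[H][H]`.

Now the skeleton. In the reactant `C=[CH:7]/[N:1]=[C:8](/N)[OH:6]`, C7 carries H7 and is joined to N1. N1 is doubly bonded to C8. C8 carries the amino group and O6, and O6 carries H6. I trace the chain from one hydrogen to the other: H7, C7, N1, C8, O6, H6. That is six atoms, and at the saddle point the reacting atoms form a ring of six.

What does the skeleton do once the hydrogens are gone? C7-N1 rises to a double bond. C8-N1 drops to a single bond. C8-O6 rises to a double bond. The product is `C=[C:7]=[N:1][C:8](N)=[O:6]`, with a carbonyl group at C8 and cumulated double bonds through C7. Beside it stands `[H][H]`.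

I commit to that picture and move to the energies. I fix the convention: the level is B3LYP-D3(BJ)/def2-SVP in the gas phase and the energies are given in electronic energy, unless something else is named; a barrier is counted from the minimum at the reactant end of the path. The saddle point and the minima on both sides were optimised at that level. Every other level is a single point on those geometries.

How high is the barrier at each level? For the climb out of the reactant minimum, the barrier in electronic energy above the minimum at the reactant end of the path in the gas phase, always with the saddle point and the minima on both sides as optimised at B3LYP-D3(BJ)/def2-SVP, comes to 48.3 kcal/mol at B3LYP-D3(BJ)/def2-SVP, 56.1 kcal/mol at M06-2X/def2-TZVP and 54.7 kcal/mol at ωB97M-V/def2-TZVP.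

What about the two ends of the path? At the geometry's own level I find a 25.5 kcal/mol reaction energy in electronic energy between the minima at the two ends of the path at B3LYP-D3(BJ)/def2-SVP in the gas phase. Next comes a 26.9 kcal/mol reaction energy in electronic energy between the minima at the two ends of the path at M06-2X/def2-TZVP//B3LYP-D3(BJ)/def2-SVP in the gas phase. The third level gives a 26.2 kcal/mol reaction energy in electronic energy between the minima at the two ends of the path at ωB97M-V/def2-TZVP//B3LYP-D3(BJ)/def2-SVP in the gas phase.

Now the shifts of the barrier against the geometry's own level, in the same order of levels. Going from B3LYP-D3(BJ)/def2-SVP to M06-2X/def2-TZVP//B3LYP-D3(BJ)/def2-SVP, in electronic energy in the gas phase, raises the barrier, counted from the minimum at the reactant end of the path, by 7.8 kcal/mol. Going from B3LYP-D3(BJ)/def2-SVP to ωB97M-V/def2-TZVP//B3LYP-D3(BJ)/def2-SVP, in electronic energy in the gas phase, raises the barrier, counted from the minimum at the reactant end of the path, by 6.4 kcal/mol.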